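At the reactant end of the path we have two molecules on the board, and the whole step is this: `FC(F)(F)[C:2]#[N+:5][O-:3].O=[N+]([O-])[C:9]1=[CH:7]CCCC1>>O=[N+]([O-])[C@:9]12CCCC[C@H:7]1[C:2](C(F)(F)F)=[N:5][O:3]2`. The step drawn here, read from left to right, is a 1,3-dipolar cycloaddition of a nitrile oxide to an alkene.

Let us read the left side atom by atom. In `[O-:3][N+:5]#[C:2]C(F)(F)F` a chain of three atoms runs from C2 through N5 to O3. The trifluoromethyl group stands on C2, C2 is triple-bonded to N5, N5 carries the formal plus charge and O3 the formal minus charge. In `O=[N+]([O-])[C:9]1=[CH:7]CCCC1` we have a ring of six carbon atoms with one double bond, the one between C7 and C9. C9 bears the nitro group and C7 bears one hydrogen; the other four ring atoms are methylene groups.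

Now the right side, `O=[N+]([O-])[C@:9]12CCCC[C@H:7]1[C:2](C(F)(F)F)=[N:5][O:3]2`. C2 is bonded to C7 and O3 to C9, so a new ring closes, made of C2, N5, O3, C9 and C7, five atoms in all. It shares C7-C9 with the ring of six carbons. Two bonds form, then: C2-C7 and O3-C9. C7-C9 drops to a single bond, and the link between C2 and N5 is drawn double here, triple on the left. The nitro group stays on C9 and the trifluoromethyl group stays on C2.

Two matters stay open: the place of the transition state, and the order in which C2-C7 and O3-C9 change. We need a common footing for the numbers. What follows is electronic energy at B3LYP-D3(BJ)/def2-SVP in the gas phase, with each barrier counted from the complex of the two partners, wherever nothing else is named. The bond orders are of Wiberg's kind, in the IAO basis and the charges are IAO charges.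

Our eyes go to C2 and C7, and to O3 and C9. 3% of the way along the stretch of the path in which the bonds change, the electronic energy at B3LYP-D3(BJ)/def2-SVP in the gas phase lies 9.2 kcal/mol above the complex of the two partners; C2-C7 measures 2.44 Å (bond order 0.08), O3-C9 measures 2.69 Å (0.04).

Where does the transition state lie? 28% of the stretch of the path in which the bonds change lies before the transition state. The climb to it comes out as a barrier of 14.6 kcal/mol at B3LYP-D3(BJ)/def2-SVP in the gas phase, in electronic energy, above the complex of the two partners. Beside it we set a barrier of 17.5 kcal/mol at ωB97M-V/def2-TZVP//B3LYP-D3(BJ)/def2-SVP in the gas phase, in electronic energy, above the complex of the two partners.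

How far have the two forming bonds come there? At the transition state the two forming bonds stand, on average, at 27% of their change in bond order; under 40% counts as early and over 60% as late, so it is early; the per cent of the stretch measures something else, the place on the way.

Do C2-C7 and O3-C9 change together, or one after the other? Along the path O3-C9 lags behind C2-C7. We can mark the place of each bond on the path. C2-C7 reaches half of its change at 37% of the stretch of the path in which the bonds change, and O3-C9 reaches half of its change at 60% of that stretch. The path has a single stage.

Now we look again at C2-C7 and O3-C9. 100% of the way along the stretch of the path in which the bonds change, the electronic energy at B3LYP-D3(BJ)/def2-SVP in the gas phase lies 29.1 kcal/mol below the complex of the two partners; C2-C7 measures 1.53 Å (bond order 0.97), O3-C9 measures 1.57 Å (0.85). The path goes on beyond the point at 100% of that stretch: the energy there is still 9.1 kcal/mol above the minimum at the product end of the path. The step as a whole comes out with a reaction energy of -38.2 kcal/mol at B3LYP-D3(BJ)/def2-SVP in the gas phase, in electronic energy, between the minima at the two ends of the path. This step's reaction energy is better taken from ωB97M-V/def2-TZVP, which on the same geometries gives -48.2 kcal/mol.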